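What changes in this ring closure when the trifluoromethyl group on the alkene is replaced by a 3-furyl group?

Start with the drawings. The sulfur partner is `CC(C)/[CH:6]=[S+:9]/[O-:4]`: C6 carries an isopropyl group and is double-bonded to S9, and S9 carries O4. S9 has the formal positive charge and O4 the formal negative one. The alkene partners are `C/[CH:7]=[CH:5]\C(F)(F)F` and `C/[CH:7]=[CH:5]\c1ccoc1`. Each has a methyl group on C7 and the varied group on C5. Across the reaction, C6-C7 and O4-C5 form, while C7-C5 drops to a single bond and C6-S9 drops to a single bond. The products, `CC(C)[C@H:6]1[S:9][O:4][C@@H:5](C(F)(F)F)[C@H:7]1C` and `CC(C)[C@H:6]1[S:9][O:4][C@@H:5](c2ccoc2)[C@H:7]1C`, each hold a five-membered ring with one sulfur and one oxygen. So the one change sits directly on a reacting atom: C5 gains a bond to O4, and its neighbour C7 gains a bond to C6.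

That leaves several things open. How high is the barrier in each member? How long is each forming bond at the transition state? What charge sits on the atoms of the new bonds?

Energies come next, and one convention covers them: unless something else is named, an energy here is an electronic energy at ωB97M-V/def2-TZVP on geometries from B3LYP-D3(BJ)/def2-SVP in the gas phase, and a barrier is counted from the separated molecules. In the calculation, from the trifluoromethyl member to the 3-furyl member the barrier in electronic energy above the separated molecules at ωB97M-V/def2-TZVP//B3LYP-D3(BJ)/def2-SVP in the gas phase goes down by 2.0 kcal/mol, from 21.3 kcal/mol to 19.3 kcal/mol.

Now the transition states, one member beside the other. A note on terms for the structures: by bond order is meant the Wiberg bond order in the IAO basis, by charge the IAO charge, at B3LYP-D3(BJ)/def2-SVP. The group stands on C5. The next bond to ask about is O4-C5, the one that reaches that atom. In the optimised structures, O4-C5 at the transition state of the trifluoromethyl member, 2.12 Å, is shorter than that bond at the transition state of the 3-furyl member, 2.35 Å. Then comes the other new bond, C6-C7, at the atom next to C5. C6-C7 at the transition state of the 3-furyl member, 2.15 Å, is shorter than that bond at the transition state of the trifluoromethyl member, 2.21 Å. Within the 3-furyl member, the two bonds can also be set side by side: C6-C7 is further along than O4-C5 at the transition state of the 3-furyl member. For the path as a whole, the transition state is early in both members.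

What of the charge on the two atoms joined by O4-C5? At the carbon end, the charge on C5 at the transition state of the trifluoromethyl member, -0.12 e, is more negative than that at the transition state of the 3-furyl member, -0.07 e. At the oxygen end, the charge on O4 at the transition state of the 3-furyl member, -0.74 e, is more negative than that at the transition state of the trifluoromethyl member, -0.69 e. For the two atoms of the other new bond, the two members are about the same in the charge on C6 and the charge on C7, all at the transition state.

And where does the step end? For the products, the reaction energy in electronic energy between the separate, relaxed molecules of the two sides at ωB97M-V/def2-TZVP//B3LYP-D3(BJ)/def2-SVP in the gas phase for the trifluoromethyl member, -34.2 kcal/mol, and that for the 3-furyl member, -34.8 kcal/mol, are about the same.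

And the O4-C5 distance at the transition state: does it go along with the barrier in this pair?

In this pair the lower barrier in electronic energy above the separated molecules at ωB97M-V/def2-TZVP//B3LYP-D3(BJ)/def2-SVP in the gas phase goes with the longer O4-C5 distance at the transition state.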